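The 3-furyl member: `C[Se@@:8](=[O:7])[CH2:5][CH2:2]c1ccoc1>>C[Se:8][OH:7].c1cc([CH:2]=[CH2:5])co1`. The 2-fluorophenyl member: `C[Se@:8](=[O:7])[CH2:5][CH2:2]c1ccccc1F>>C[Se:8][OH:7].Fc1ccccc1[CH:2]=[CH2:5]`. The pair shown is made of two reactions of a single class: each time, from left to right as drawn, a selenoxide syn elimination.

The single change between the two structures is the group on C2: a 3-furyl group in the 3-furyl member, a 2-fluorophenyl group in the 2-fluorophenyl member. Left-hand side of each: one molecule, with Se8 carrying a methyl group, O7 and C5. C5 is joined to C2, and C2 carries H2 and the varied group. Right-hand side of each: two molecules. One has Se8 with its methyl group, bonded to O7, and O7 carries the former H2. The other is an alkene built on C2 and C5, with the varied group on C2. New on the right is H2-O7. Gone are H2-C2 and C5-Se8. C2-C5 rises to a double bond, and the selenium-oxygen bond, drawn double on the left, is drawn single on the right. On both sides the varied group is bonded directly to C2, an atom whose bonds change. Further off from C2 stand the ring oxygen of the 3-furyl group, two bonds from the ring carbon attached to C2, and the fluorine of the 2-fluorophenyl group, on the ring carbon next to the one attached to C2.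

Right-hand side less left-hand side, taken between the separate, relaxed molecules of the two sides: that is either member's reaction energy; the reaction energies compared are electronic ones, for the gas phase; the four numbers rest on the structures optimised at B3LYP-D3(BJ)/def2-SVP; two reaction energies within 1.0 kcal/mol of each other are too close to call; otherwise the more negative one is named as the lower. At B3LYP-D3(BJ)/def2-SVP the 3-furyl member shows a reaction energy of 0.8 kcal/mol, the 2-fluorophenyl member one of 2.6 kcal/mol, so that the 3-furyl member lies 1.8 kcal/mol lower. The 3-furyl member has a reaction energy of 1.2 kcal/mol at ωB97M-V/def2-TZVP, the 2-fluorophenyl member one of 3.2 kcal/mol, so that the 3-furyl member lies 2.0 kcal/mol lower. Run the 2-fluorophenyl member's reaction forwards and the 3-furyl member's backwards, on paper: the energy of that exchange is the 2-fluorophenyl member's reaction energy less the 3-furyl member's. The shifts from B3LYP-D3(BJ)/def2-SVP to ωB97M-V/def2-TZVP are +0.4 kcal/mol (the 3-furyl member) and +0.6 kcal/mol (the 2-fluorophenyl member); that takes the difference from +1.8 kcal/mol to +2.0 kcal/mol: a change of 0.2 kcal/mol. For 75 counted pairs from 78 reactions of the class, this change of level shifts a reaction energy by 0.6 kcal/mol and the difference within a pair by 0.7 kcal/mol, median sizes; in eight pairs out of ten the difference changes by at most 1.4 kcal/mol; a lower member can be named at B3LYP-D3(BJ)/def2-SVP in 54 pairs: at ωB97M-V/def2-TZVP the same member is lower in 41, the other in none, and the call is too close in 13; the pairs counted for the class include this pair. On a further pair from this class, the difference at B3LYP-D3(BJ)/def2-SVP is kept as the estimate at ωB97M-V/def2-TZVP, with 1.4 kcal/mol either way covering eight cases out of ten; the lower member stays the lower in 41 of 54 pairs that can be ranked; here the difference is no steadier than a single reaction energy, whose median shift is 0.6 kcal/mol against 0.7 kcal/mol; the counts compare one setting with the other and give no verdict on either level. Carried over unchanged, this pair's difference would be off by 0.2 kcal/mol, within the 1.4 kcal/mol allowed; the ranking is the same both times: the 3-furyl member lies lower at B3LYP-D3(BJ)/def2-SVP and at ωB97M-V/def2-TZVP.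

How often such an estimate holds was counted on some computed cases of the class; for further cases it may hold less often.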